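`[CH2:3]=[CH:11][CH:4]=[CH2:9].O=C1C=CC(=O)[CH:10]=[C:5]1Cl`
`[CH2:3]=[CH:11][CH:4]=[CH2:9].O=C1C=C(Cl)C(=O)[CH:8]=[CH:7]1`

I start with what is drawn. The diene `[CH2:3]=[CH:11][CH:4]=[CH2:9]` is a chain of four carbons, and its two end carbons are C3 and C9. The other molecule, `O=C1C=CC(=O)C(Cl)=C1`, is a six-membered ring with two carbonyl groups and two ring double bonds. Each of those double bonds has a carbonyl carbon at both ends. One double bond joins C5 and C10. C5 carries the chlorine and C10 carries a hydrogen. The other double bond joins C7 and C8, and each of these carbons carries a hydrogen.

That gives me a fork between two sites. Path 1 is `[CH2:3]=[CH:11][CH:4]=[CH2:9].O=C1C=C(Cl)C(=O)[CH:8]=[CH:7]1>>O=C1C=C(Cl)C(=O)[C@@H:8]2[CH2:9][CH:4]=[CH:11][CH2:3][C@H:7]12`, and path 2 makes the same bonds: C3-C7 forms and C9-C8 forms. Path 1 is endo and path 2 is exo. Path 3 is `[CH2:3]=[CH:11][CH:4]=[CH2:9].O=C1C=CC(=O)[CH:10]=[C:5]1Cl>>O=C1C=CC(=O)[C@H:10]2[CH2:9][CH:4]=[CH:11][CH2:3][C@@:5]12Cl`, and path 4 makes the same bonds: C3-C5 forms and C9-C10 forms. Path 3 is endo and path 4 is exo. At either site the reacting atoms form a ring of six atoms. In the diene, C11-C4 rises to a double bond, while C3-C11 and C4-C9 each drop to a single bond; in the other molecule, C7-C8 drops to a single bond on paths 1 and 2, and C5-C10 does so on paths 3 and 4. On paths 3 and 4, C5 ends up bonded to the chlorine and three carbons.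

Now the forecast from the structures alone. The forecaster reasoned that C7 and C8 would admit the diene closely because they bore only hydrogen. The forecaster thought that the chlorine on C5 would stand in the way of C3 and C11. An endo approach should bring a small gain at either site. The forecaster judged that the penalty from the chlorine would exceed that gain. The forecaster expected that the barriers would rise in the order path 1, path 2, path 3, path 4.

Unless something else is named, an energy here is an electronic energy at ωB97M-V/def2-TZVP on geometries from B3LYP-D3(BJ)/def2-SVP in the gas phase, and a barrier is counted from the separated molecules. The blind forecast that the barriers would rise in the order path 1, path 2, path 3 and path 4 does not hold: in rising order of the barrier in electronic energy above the separated molecules at ωB97M-V/def2-TZVP//B3LYP-D3(BJ)/def2-SVP in the gas phase: path 1, 12.5 kcal/mol; path 3, 14.3 kcal/mol; path 2, 15.4 kcal/mol; path 4, 17.1 kcal/mol.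

Next I follow each path to its saddle point. The charges are IAO charges and the bond orders are of Wiberg's kind, in the IAO basis, at B3LYP-D3(BJ)/def2-SVP. The transition state is early in all four paths. I take path 4 now, and it has C3-C5 at 2.33 Å and C9-C10 at 2.17 Å at the transition state of path 4. Path 1 has C3-C7 at 2.22 Å and C9-C8 at 2.27 Å at the transition state of path 1. Path 3 has C3-C5 at 2.37 Å and C9-C10 at 2.10 Å at the transition state of path 3. Path 2 has C3-C7 at 2.24 Å and C9-C8 at 2.28 Å at the transition state of path 2.

I set the two endo paths side by side for the verdict. The barrier in electronic energy above the separated molecules at ωB97M-V/def2-TZVP//B3LYP-D3(BJ)/def2-SVP in the gas phase of path 1 lies 1.8 kcal/mol below that of path 3. Path 1 is favoured over path 3, of the paths computed.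

What separates the saddle points? I ask how the two new bonds stand to each other on each path. C9-C10 at the transition state of path 4, 2.17 Å, is shorter than C3-C5, 2.33 Å. C9-C10 is further along than C3-C5 at the transition state of path 3. C3-C7 and C9-C8 are about equally far along at the transition state of path 1. C3-C7 and C9-C8 are about equally far along at the transition state of path 2.

Charges are my next question, taken on the two endo paths. At the chlorinated site, path 3 shows C5 with a charge of -0.06 e at the transition state of path 3 and C10 with a charge of -0.17 e. At the other site, path 1 shows C7 with a charge of -0.17 e at the transition state of path 1 and C8 with a charge of -0.18 e.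

I finish with the products of all four paths. In rising order of the reaction energy in electronic energy between the separate, relaxed molecules of the two sides at ωB97M-V/def2-TZVP//B3LYP-D3(BJ)/def2-SVP in the gas phase: path 3, -46.0 kcal/mol, and path 4, -46.0 kcal/mol, and path 1, -45.2 kcal/mol, and path 2, -45.2 kcal/mol, about the same.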